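Which bonds change in the step `[O-][N+](=O)c1ccc2c3c(NN2CCN(CC)CC)c2c(nc31)ccc([c:3]2)OC[CH:1]=[CH2:4]>>C(N1Nc2c3c1ccc(c3nc1c2[c:3]2[C@@H:1]([CH2:4])COc2cc1)[N+]([O-])=O)CN(CC)CC`, and how high is its barrier? The ring carbon C3 is drawn as a radical and stands next to the ring carbon that bears the ether oxygen. That oxygen carries the allyl group. C1 is the inner carbon of this group, joined to the carbon on the oxygen, and C4 is its terminal carbon. C1-C3 forms. C4-C1 becomes a single bond, and in the product C4 is drawn as the radical. In kind, the step is a five-membered ring closure by an aryl radical onto an allyl group.

The forecaster reasoned that an aryl radical with no delocalization would be very reactive. It reasoned that trading a weak alkene pi bond for a strong new bond would be strongly exothermic. The transition state should therefore be early, with a long forming bond. Freezing rotors in the tether should raise the free energy barrier slightly. The ring constraint should pull the partners closer than in an intermolecular addition, but the early character should keep the forming bond long.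

The origin of both geometries and energies is OrbMol v2, a neural network potential. Counting starts at the starting minimum, with gas-phase free energy (298 K, 1 atm, low modes treated after Grimme).

In the reactant the double bond shows C4-C1 at 1.32 Å at the reactant end of the path. The optimised transition state has C1-C3 of length 2.29 Å in the transition structure, beside a C4-C1 length of 1.35 Å at the saddle. On the new bond's length, the forecast of 2.28 Å for C1-C3 lay 0.01 Å too short. The product shows C1-C3 at 1.52 Å at the end of the path and a C4-C1 distance of 1.49 Å at the end of the path.

How high is the step? The computation yields a barrier of 5.8 kcal/mol. The blind guess of 6.0 kcal/mol for the barrier came out 0.2 kcal/mol too high. The balance of the step is a -30.8 kcal/mol reaction energy from the first minimum to the last. The barrier rests on a single initial conformer. The potential imitates ωB97M-V with def2-TZVPD.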